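`Fc1ccccc1[C:7]#[N+:4][S-:3].FC(F)(F)[C:8]#[CH:5]>>Fc1ccccc1-[c:7]1[n:4][s:3][cH:5][c:8]1C(F)(F)F`

`FC(F)(F)[C:7]#[N+:4][S-:3].FC(F)(F)[C:8]#[CH:5]>>FC(F)(F)[c:7]1[n:4][s:3][cH:5][c:8]1C(F)(F)F`

Each of the two reactions drawn here, read from left to right, is a 1,3-dipolar cycloaddition of a nitrile sulfide to an alkyne.

The 2-fluorophenyl member and the trifluoromethyl member use the same alkyne, trifluoropropyne. Its triple bond joins C8, which carries a trifluoromethyl group, and C5, which carries the one hydrogen. The other partner in each case is a nitrile sulfide, a chain of the three atoms C7, N4 and S3, drawn with a triple bond between C7 and N4, a positive charge on N4 and a negative charge on S3. Two bonds form: C7-C8 joins the carbon end of the nitrile sulfide to the alkyne carbon bearing the trifluoromethyl group, and S3-C5 joins the sulfur to the alkyne carbon bearing hydrogen. No bond breaks as drawn. C7-N4 and C8-C5, triple bonds on the left, stand as ring bonds on the right.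

The one group that is changed is the group on C7: a 2-fluorophenyl ring in the 2-fluorophenyl member, a trifluoromethyl group in the trifluoromethyl member. It sits directly on a reacting atom, one end of the new bond C7-C8. In the 2-fluorophenyl member, the fluorine stands on the ring carbon next to the one attached to C7. Each product is an isothiazole, a five-membered ring holding sulfur and nitrogen as neighbours. The ring runs S3, N4, C7, C8, C5 and back to S3, with hydrogen on C5. The product of the trifluoromethyl member carries trifluoromethyl groups on neighbouring atoms, C7 and C8.

The kind of energy and the level stay the same throughout: electronic energy, at B3LYP-D3(BJ)/def2-SVP; gaps of 1.0 kcal/mol or less are left uncalled; both members' barriers are counted from the separated molecules; the energies in both media rest on the geometries optimised in the gas phase. The 2-fluorophenyl member's barrier stands at 2.8 kcal/mol and the trifluoromethyl member's at 2.0 kcal/mol in the gas phase: the two lie 0.8 kcal/mol apart, too close to call. In a conductor-like polarizable continuum model of toluene, the 2-fluorophenyl member has a barrier of 4.0 kcal/mol and the trifluoromethyl member one of 2.7 kcal/mol: the two lie 1.3 kcal/mol apart, and the trifluoromethyl member has the lower barrier. Set against the gas phase, the conductor-like model of toluene moves the 2-fluorophenyl member's barrier by +1.2 kcal/mol and the trifluoromethyl member's by +0.7 kcal/mol; taken as the trifluoromethyl member's barrier less the 2-fluorophenyl member's, the gap is -0.8 kcal/mol in the gas phase and -1.3 kcal/mol in the conductor-like model of toluene, a move of 0.5 kcal/mol. Taking the counted pairs of the class together, 312 pairs of 247 reactions, the sizes of the moves have these medians: 1.2 kcal/mol for a barrier, 0.1 kcal/mol for a gap; for eight of ten gaps the move is 0.3 kcal/mol or less; the order that is called in the gas phase, in 99 pairs, stands in the conductor-like model of toluene in 91, is turned round in none and is too close to call in 8; this pair is one of those counted. As for a further pair of this class, the gap in the conductor-like model of toluene is usually found within 0.3 kcal/mol of the gap in the gas phase; a barrier by itself moves by 1.2 kcal/mol in the median, at least twice as far as a gap (0.1 kcal/mol); these numbers leave aside how near the continuum model comes to the truth. This pair's gap moves by 0.5 kcal/mol, beyond the allowance of 0.3 kcal/mol; too close to call in the gas phase, the pair's order is called in the conductor-like model of toluene: the trifluoromethyl member has the lower barrier.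

How often such an estimate holds was counted on some computed cases of the class; for further cases it may hold less often.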